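`C[N:4]=[N+:2]=[N-:7].c1coc([C:1]#[CH:8])n1`

Five atoms make up the ring in which the bonds change: N4, N2 and N7 of the azide, and C1 and C8 of the alkyne. The methyl member is drawn as `C[N:4]=[N+:2]=[N-:7].c1coc([C:1]#[CH:8])n1>>C[n:4]1[n:2][n:7][c:1](-c2ncco2)[cH:8]1`. The 2-chlorophenyl member takes `[N-:7]=[N+:2]=[N:4]c1ccccc1Cl` as its azide and keeps the alkyne `[CH:8]#[C:1]c1ncco1`, with the oxazole ring on C1 and a bare hydrogen on C8. In both, N4-C8 forms and N7-C1 forms, and the product is a triazole that carries the oxazole on C1.

The one change sits on N4: a methyl group in one member, a 2-chlorophenyl group in the other, its chlorine on the ring carbon next to the one attached to N4. That group stands directly on an atom that picks up a new bond. N7, the other nitrogen that picks up a bond, lies at the opposite end of the azide, with N2 between it and N4.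

What does swapping the group do to the height of the barrier? Does the bond at N4 come along differently from the bond at N7? What happens to the charge on the reacting atoms? And where does the step end for each member?

Start with the barrier. What follows is electronic energy at ωB97M-V/def2-TZVP on geometries from B3LYP-D3(BJ)/def2-SVP in the gas phase, with each barrier counted from the separated molecules, wherever nothing else is named. The methyl member has a barrier for the methyl member of 18.5 kcal/mol in electronic energy above the separated molecules at ωB97M-V/def2-TZVP//B3LYP-D3(BJ)/def2-SVP in the gas phase. The 2-chlorophenyl member has a barrier for the 2-chlorophenyl member of 17.5 kcal/mol in electronic energy above the separated molecules at ωB97M-V/def2-TZVP//B3LYP-D3(BJ)/def2-SVP in the gas phase. Put side by side, the barrier in electronic energy above the separated molecules at ωB97M-V/def2-TZVP//B3LYP-D3(BJ)/def2-SVP in the gas phase of the 2-chlorophenyl member lies 1.1 kcal/mol below that of the methyl member.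

Now the transition states, bond by bond. Charges are IAO charges and bond orders are Wiberg bond orders in the IAO basis, at B3LYP-D3(BJ)/def2-SVP. The changed group stands on N4, and the bond to ask about is N4-C8, with N7-C1 as its partner. Which of the two has come further? At the transition state of the methyl member, N4-C8 and N7-C1 are about equally far along. N4-C8 and N7-C1 are about equally far along at the transition state of the 2-chlorophenyl member. And where on the path does each member stand? The transition state is early in both members. Side by side, the two members are about the same in the share of its change in bond order that N4-C8 has made, the share of its change in bond order that N7-C1 has made, the charge on N4, the charge on C8 and the charge on C1, all at the transition state.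

N7 remains to look at. In the calculation the methyl member has a charge of -0.14 e on N7 at the transition state of the methyl member, and the 2-chlorophenyl member has a charge of -0.12 e on N7 at the transition state of the 2-chlorophenyl member.

Past the transition state, both members go on to the triazole. The reaction energy in electronic energy between the separate, relaxed molecules of the two sides at ωB97M-V/def2-TZVP//B3LYP-D3(BJ)/def2-SVP in the gas phase for the methyl member, -79.3 kcal/mol, is lower than that for the 2-chlorophenyl member, -76.9 kcal/mol. A second look at the barrier comes from the method behind the geometries: the barrier in electronic energy above the separated molecules at B3LYP-D3(BJ)/def2-SVP in the gas phase for the methyl member, 13.6 kcal/mol, and that for the 2-chlorophenyl member, 13.1 kcal/mol, are about the same.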